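`CC(C)=[C:7]1[O:3][C:8](=O)[C@H:6]1c1ncco1`

Read the reactant ring atom by atom. It has four members, joined C6 to C7, C7 to O3, O3 to C8 and C8 back to C6. O3 is the ring oxygen. C8 bears a carbonyl oxygen outside the ring, so O3 and C8 make up the ester link of the lactone. C7 carries a double bond out of the ring to a carbon with two methyl groups. C6 carries one hydrogen and is the stereocentre of the molecule. Its other substituent is a five-membered ring of three carbons, one nitrogen and one oxygen, attached through the carbon that stands between the nitrogen and the oxygen.

The reaction as drawn is `CC(C)=[C:7]1[O:3][C:8](=O)[C@H:6]1c1ncco1>>CC(C)=[C:7]=[O:3].O=[C:8]=[CH:6]c1ncco1`. As drawn, from left to right, this step is a [2+2] cycloreversion of a 4-alkylidene beta-lactone to two ketenes.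

Two ring bonds break, C6-C7 and C8-O3, and the four-membered ring is gone. C7 leaves with O3 and with the carbon that holds the two methyl groups. C8 leaves with C6, and with them go the carbonyl oxygen, the hydrogen and the five-membered ring. O3-C7 rises to a double bond, and C6-C8 rises to a double bond, so each fragment is a ketene. C7 then has two double bonds, one to O3 and one to the carbon with the methyl groups. C8 has two as well, one to C6 and one to the carbonyl oxygen.

In what follows, energies are given in electronic energy at B3LYP-D3(BJ)/def2-SVP in the gas phase, unless something else is named, and a barrier is counted from the minimum at the reactant end of the path. Likewise, charges are IAO charges and bond orders are Wiberg bond orders in the IAO basis. The path can now be followed from the reactant end, with C6-C7 and C8-O3 as the bonds to look at. 1% into the stretch of the path in which the bonds change, the electronic energy at B3LYP-D3(BJ)/def2-SVP in the gas phase stands at 23.9 kcal/mol above the minimum at the reactant end of the path; C6-C7 is 1.52 Å long (bond order 0.95), C8-O3 is 1.42 Å long (0.94).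

Where does the transition state lie? The transition state comes at 59% of the stretch of the path in which the bonds change. How high does that point stand? The climb to it comes out as a barrier of 55.4 kcal/mol in electronic energy above the minimum at the reactant end of the path at B3LYP-D3(BJ)/def2-SVP in the gas phase. Beside it stands a barrier of 59.6 kcal/mol in electronic energy above the minimum at the reactant end of the path at ωB97M-V/def2-TZVP//B3LYP-D3(BJ)/def2-SVP in the gas phase.

How far have C6-C7 and C8-O3 changed at that point? The two breaking bonds have made 55% of their change in bond order at the transition state, on average: by that measure (under 40% early, over 60% late) it is central; where it lies on the way, in per cent of the stretch, is another measure. Which of the two has come further at the transition state? C8-O3 is further along than C6-C7 at the transition state. Do C6-C7 and C8-O3 change together or one after the other? Along the path C6-C7 lags behind C8-O3. Along the path the bonds change in one stage. At what point of the stretch is each of the two half changed? C8-O3 is half changed at 33% of the stretch of the path in which the bonds change, and C6-C7 is half changed at 72% of that stretch.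

The bond to look at next is C6-C7, with C8-O3 beside it. 74% into the stretch of the path in which the bonds change, the electronic energy at B3LYP-D3(BJ)/def2-SVP in the gas phase stands at 52.8 kcal/mol above the minimum at the reactant end of the path; C6-C7 is 1.86 Å long (bond order 0.43), C8-O3 is 2.64 Å long (0.08). At 74% of that stretch the path is not yet at its end: the energy there lies 30.1 kcal/mol above the minimum at the product end of the path. The calculation gives a reaction energy of 22.7 kcal/mol in electronic energy between the minima at the two ends of the path at B3LYP-D3(BJ)/def2-SVP in the gas phase.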